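Six atoms make up the ring in which the bonds change, four from one molecule and two from the other: `CC/[CH:5]=[CH:9]\[CH:3]=[CH2:2].NC(=O)[CH:6]=[CH2:8]>>CC[C@@H:5]1[CH:9]=[CH:3][CH2:2][C@@H:6](C(N)=O)[CH2:8]1`. One molecule is an open-chain diene, its four diene carbons running C2, C3, C9, C5. C2 is a methylene end, C3 and C9 are inner carbons with one hydrogen each, and C5 bears an ethyl group, with the C5-C9 double bond drawn cis. The other molecule is acrylamide, the dienophile: C8 is its methylene end, and C6 bears the carbamoyl group. Two bonds form: C5-C8 between the carbon with the ethyl group and the methylene end of the dienophile, and C2-C6 between the methylene end of the diene and the carbon with the carbamoyl group. C2-C3, C9-C5 and C6-C8 each drop to a single bond, and C3-C9 rises to a double bond. The product has a new six-membered ring with one double bond, and C8 stands between C5, which bears the ethyl group, and C6, which bears the carbamoyl group. The path here is endo, with the carbamoyl group as the reference group, and the carbonyl group on C6 is s-cis.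

For this reaction's class there is a card (the numbers of one class's reactions, counted together), made from 31 reactions that we computed ourselves; as drawn, each is a Diels-Alder reaction; these reactions all pair a 1-substituted open-chain diene with a monosubstituted alkene; where a reaction has more than one path, the card counts the one that puts the dienophile's carbonyl, cyano or nitro group on its double bond endo (under the diene, towards its two inner carbons) and places the carbon that bears it 1,3 to the diene's substituted carbon on the new ring. Energies are electronic energies at ωB97M-V/def2-TZVP//B3LYP-D3(BJ)/def2-SVP in the gas phase; a barrier counts from the separated molecules. The barriers on the card centre on a median of 18.5 kcal/mol and, for eight of ten, stay between 14.6 kcal/mol and 22.4 kcal/mol. Estimating each member by the median of all the others gives a mean absolute error of 3.6 kcal/mol, and 10% of the members come out within two kcal/mol. Made without this reaction, the estimate is 17.6 kcal/mol. This reaction's calculated barrier is 22.1 kcal/mol. Against the card's middle eight tenths this barrier lies inside the span. By 4.5 kcal/mol the estimate is too low: a miss larger than the card's mean error, 3.6 kcal/mol. The two forming bonds go by length on the card: the shorter of each reaction with the shorter ones, the longer with the longer; at the saddle point, the shorter forming bond (C5-C8 here) spans 2.06 Å to 2.15 Å over the card's middle eight tenths, is estimated at 2.11 Å and calculated at 2.12 Å; the longer forming bond (C2-C6 here) spans 2.33 Å to 2.52 Å over the card's middle eight tenths, is estimated at 2.42 Å and calculated at 2.41 Å.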